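The forecaster had the two drawn molecules, the product, the list of bonds that change and the level of theory to aim at, and no computed number of any kind. The reaction as drawn is `F/[CH:4]=[CH:5]/[CH:7]=[CH2:2].O=C1C=CC(=O)[CH:6]=[C:9]1Br>>O=C1C=CC(=O)[C@@H:6]2[C@@H:4](F)[CH:5]=[CH:7][CH2:2][C@:9]12Br`. To fix the names, partner A is `[CH2:2]=[CH:7]/[CH:5]=[CH:4]/F`, which bears C2, C4, C5 and C7, and partner B is `O=C1C=CC(=O)[C:9](Br)=[CH:6]1`, which bears C6 and C9. Anyone can read the bookkeeping off the drawing. C2-C9 forms and C4-C6 forms, and with them a new six-membered carbon ring closes onto the ring that partner B already has. C2-C7 drops to a single bond, C5-C4 drops to a single bond and C9-C6 drops to a single bond, while C7-C5 rises to a double bond. Fluorine stands on C4, bromine on C9, and C6 bears a hydrogen. The path treated is the exo one, and the reacting atoms form a ring of six atoms.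

From there the forecaster reasoned toward a barrier. It thought that the two carbonyl groups and the bromine would make partner B hungry for electrons, and that partner A would supply them. The forecaster judged the fluorine to be a weak helper at best, so it expected the climb to be moderate. On the two new bonds, the forecaster argued that the bromine-bearing carbon would bond to the unsubstituted end of partner A ahead of the other pair. It also thought that bromine would steady some radical character at that carbon, so the contact at the fluorinated carbon was expected to trail and to be the longer one at the top of the climb; this reasoning was mistaken, since radical character builds at the carbon whose new bond lags, not at the one that bonds first. For the place of the transition state along the way, the forecaster assumed that the two heavy substituents next to the reacting carbons would put it in the middle.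

Now the geometry of the saddle point. The optimised structure has a C2-C9 distance of 2.25 Å at the transition state, against a C2-C9 distance of 1.52 Å at the product end of the path. The blind forecast of 2.20 Å for C2-C9 at the transition state is 0.05 Å shorter than the calculated value and counts as a hit. The other new contact shows a C4-C6 distance of 2.23 Å, and it ends as a C4-C6 distance of 1.55 Å at the product end of the path. On that distance, the blind forecast of 2.60 Å for C4-C6 at the transition state is 0.37 Å longer than the calculated value. Set side by side, C2-C9 at the transition state, 2.25 Å, and C4-C6, 2.23 Å, are about the same.

How far have the bonds come at that point? A word on terms: by bond order is meant the Wiberg bond order in the IAO basis, by charge the IAO charge, at B3LYP-D3(BJ)/def2-SVP. In these terms C2-C9 stands at 34% of its change in bond order at the transition state, and C4-C6 stands at 36% of its change in bond order. Over the pair, the two forming bonds have made 35% of their change in bond order on average. The old double bonds are caught in mid-change, with C2-C7 with a bond order of 1.47 and C5-C4 with a bond order of 1.42. Between them stands C7-C5 with a bond order of 1.40, and on the other molecule C9-C6 with a bond order of 1.39. As for where the saddle point lies, the blind forecast that the transition state would be central does not hold: this is an early transition state.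

Which way do the electrons go? Among the frontier orbitals, the gap from the HOMO of partner A to the LUMO of partner B at B3LYP-D3(BJ)/def2-SVP, 2.6 eV, is smaller than the gap from the HOMO of partner B to the LUMO of partner A at B3LYP-D3(BJ)/def2-SVP, 6.8 eV. In the charges, partner A has given up 0.19 e of charge at the transition state.

That leaves the height of the climb. The convention is this: unless something else is named, an energy here is an electronic energy at ωB97M-V/def2-TZVP on geometries from B3LYP-D3(BJ)/def2-SVP in the gas phase, and a barrier is counted from the separated molecules. Splitting the barrier into what it costs to bend each molecule and what they get back from each other, the 21.5 kcal/mol of electronic energy to distort partner A, the 12.2 kcal/mol of electronic energy to distort partner B and the electronic interaction energy of -21.7 kcal/mol between them add up to the barrier of 12.0 kcal/mol in electronic energy above the separated molecules at B3LYP-D3(BJ)/def2-SVP in the gas phase. The choice of functional and basis set matters for the figure: on the geometries optimised at B3LYP-D3(BJ)/def2-SVP, the saddle point's and those of the minima on both sides, the barrier in electronic energy above the separated molecules in the gas phase comes to 12.0 kcal/mol at B3LYP-D3(BJ)/def2-SVP, 14.0 kcal/mol at M06-2X/6-31G(d), 10.0 kcal/mol at PBE0-D3(BJ)/def2-SVP, 13.3 kcal/mol at PBE0-D3(BJ)/def2-TZVP and 18.3 kcal/mol at ωB97M-V/def2-TZVP. Against the final value of that series, the blind forecast of 17.0 kcal/mol for the barrier in electronic energy above the separated molecules at ωB97M-V/def2-TZVP//B3LYP-D3(BJ)/def2-SVP in the gas phase lies 1.3 kcal/mol under the calculated value and counts as a hit.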